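In `C[B@H-:7](CC#N)[N+:9](C)=[CH2:6]>>C[B:7](CC#N)[N:9](C)[CH3:6]`, H7-C6 forms and B7-H7 breaks. The step drawn here, read from left to right, is a hydride shift from boron to carbon in the Lewis adduct of a borane and an imine. The step starts from the Lewis adduct of the borane and the imine, and the B-N bond stays; the saddle point and the path are computed here for that adduct alone, in the gas phase.

What sits at the boron end? B7 carries H7, a methyl group, a cyanomethyl group and N9, four neighbours, and it bears the formal negative charge.

What sits at the nitrogen end? N9 bears the formal positive charge and holds a methyl group, B7 and, by a double bond, C6, a methylene end with its two hydrogens.

What changes there? H7 passes from B7 to C6, and C6-N9 drops to a single bond. C6 becomes a methyl group, which gives N9 two methyl groups. B7 is left with three neighbours, and the product carries no formal charge.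

One level serves throughout, B3LYP-D3(BJ)/def2-SVP, and the energies are electronic; each barrier stands above the reactant at its lowest located minimum; the structures are the gas-phase ones throughout, and a solvent model is laid on them in single-point calculations. The barrier of this step is 31.6 kcal/mol in the gas phase, 32.7 kcal/mol in a conductor-like polarizable continuum model of toluene: a change of +1.1 kcal/mol.

Taking the 108 counted steps of the class together, eight of ten shifts lie from +1.0 kcal/mol to +1.8 kcal/mol, around a median of +1.4 kcal/mol; this step is one of the counted; it lies within that span. When a further step of the class is taken up, the estimate of the barrier in the conductor-like model of toluene is the value in the gas phase plus 1.4 kcal/mol; that estimate has a margin of 0.4 kcal/mol, the farthest that the span runs from its median; that margin is on the change of medium alone. On the present step 31.6 kcal/mol plus 1.4 kcal/mol comes out at 33.0 kcal/mol; in the conductor-like model of toluene the calculation finds 32.7 kcal/mol, so that 0.3 kcal/mol lies between the two, inside the margin; the barrier in the gas phase, left as it is, lies 1.1 kcal/mol from the value computed in the conductor-like model of toluene.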